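The reaction as drawn is `C=C/C=C/[c:8]1o[cH:1][cH:6][cH:9]1.CNC(=O)[CH:3]=[CH2:5]>>C=C/C=C/[C@:8]12O[C@H:1]([CH:6]=[CH:9]1)[C@H:3](C(=O)NC)[CH2:5]2`. On the left, C8 carries the open chain with its two carbon-carbon double bonds and stands next to the ring oxygen, while C1, on the other side of that oxygen, carries hydrogen. On the alkene, C3 bears the methylcarbamoyl group and C5 is a methylene end. As drawn, from left to right, this step is a Diels-Alder reaction. Partner A is `C=C/C=C/[c:8]1[cH:9][cH:6][cH:1]o1`, which bears C1, C6, C8 and C9, and partner B is `[CH2:5]=[CH:3]C(=O)NC`, which bears C3 and C5.

Two bonds form, C8-C5 and C1-C3. The drawn product keeps the oxygen bonded to C8 and C1, as the bridge of a bicyclic skeleton. In the old five-membered ring, C9-C6 rises to a double bond, C8-C9 and C6-C1 drop to single bonds, and on the alkene C5-C3 drops to a single bond. How long are the new bonds at the transition state, and how far has each come? Which partner gives electrons? What does it cost to bend each partner into shape? How high is the barrier, and where does the step end?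

At the saddle point the reacting atoms form a ring of six atoms, in an endo approach, with the amide carbonyl group s-cis to the reacting C5-C3 double bond. The optimised structure has a single imaginary frequency of 540i cm-1 and lengths of 2.03 Å for C8-C5 and 2.12 Å for C1-C3 at the transition state. By bond order is meant the Wiberg bond order in the IAO basis, by charge the IAO charge, at B3LYP-D3(BJ)/def2-SVP. The two new bonds appear as C8-C5 with a bond order of 0.49 at the transition state and C1-C3 with a bond order of 0.44. C8-C5 stands at 52% of its change in bond order, and C1-C3 stands at 47% of its change in bond order. Within the old ring, the same structure holds C9-C6 with a bond order of 1.63, C8-C9 with a bond order of 1.19 and C6-C1 with a bond order of 1.24. On the alkene side stands C5-C3 with a bond order of 1.35. This is a central transition state, with a synchronicity of 0.95 at the transition state. The path runs in one stage.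

Energies enter here, and here the level is ωB97M-V/def2-TZVP//B3LYP-D3(BJ)/def2-SVP in the gas phase, energies are told in electronic energy and a barrier is measured from the separated molecules, save where something else is named. On the question of electrons, the frontier orbitals come in as a pair of gaps: the gap from the HOMO of partner B to the LUMO of partner A at B3LYP-D3(BJ)/def2-SVP, 5.4 eV, is larger than the gap from the HOMO of partner A to the LUMO of partner B at B3LYP-D3(BJ)/def2-SVP, 4.5 eV. The atoms of partner A show C8 with a charge of 0.17 e at the reactant end of the path and C8 with a charge of 0.20 e at the transition state. On partner B, the calculation has C5 with a charge of -0.23 e at the reactant end of the path and C5 with a charge of -0.27 e at the transition state.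

Now the cost of shape. The electronic distortion energy of partner B at B3LYP-D3(BJ)/def2-SVP in the gas phase, 14.8 kcal/mol, is smaller than that of partner A, 27.4 kcal/mol. The 27.4 kcal/mol of electronic energy to distort partner A, the 14.8 kcal/mol of electronic energy to distort partner B and the electronic interaction energy of -22.6 kcal/mol between them add up to the barrier of 19.6 kcal/mol in electronic energy above the separated molecules at B3LYP-D3(BJ)/def2-SVP in the gas phase.

For the height of the step, the calculation gives a barrier that comes to 20.5 kcal/mol above the separated molecules, in electronic energy at ωB97M-V/def2-TZVP//B3LYP-D3(BJ)/def2-SVP in the gas phase. The step closes with a reaction energy that comes to -10.0 kcal/mol between the separate, relaxed molecules of the two sides, in electronic energy at ωB97M-V/def2-TZVP//B3LYP-D3(BJ)/def2-SVP in the gas phase.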